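In `N#Cc1ccc(-[n:3]2[n:4][c:1](-c3ccccc3)[o:5][c:8]2=O)cc1>>N#Cc1ccc([N-:3][N+:4]#[C:1]c2ccccc2)cc1.O=[C:8]=[O:5]`, two ring bonds have to break, C1-O5 and N3-C8, and none forms. As drawn, from left to right, this step is a loss of carbon dioxide from a 1,3,4-oxadiazol-2(3H)-one to a nitrile imine. In the reactant `N#Cc1ccc(-[n:3]2[n:4][c:1](-c3ccccc3)[o:5][c:8]2=O)cc1` the ring runs from N3 through N4, C1, O5 and C8 back to N3. N3 carries the cyanophenyl group, C1 carries the phenyl group, and C8 carries an oxygen outside the ring. With both bonds gone, C8 and O5 leave with that oxygen as `O=[C:8]=[O:5]`, and C8-O5 rises to a double bond. The chain left behind, `N#Cc1ccc([N-:3][N+:4]#[C:1]c2ccccc2)cc1`, is drawn with a negative formal charge on N3, a positive formal charge on N4 and a triple bond between N4 and C1.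

How high is the saddle point between these two ends? And how does the number change with the kind of energy and the level of theory quoted?

To begin with, barriers are counted from the reactant at its lowest located minimum; unless something else is named they are given in electronic energy, in the gas phase, at ωB97M-V/def2-TZVP//B3LYP-D3(BJ)/def2-SVP. The calculation finds for this saddle point a barrier of 59.1 kcal/mol in electronic energy above the reactant at its lowest located minimum at ωB97M-V/def2-TZVP//B3LYP-D3(BJ)/def2-SVP in the gas phase. The first step away from the bare electronic energy brings in the zero-point energy, and the result is a barrier of 55.8 kcal/mol in electronic energy with zero-point energy above the reactant at its lowest located minimum at ωB97M-V/def2-TZVP//B3LYP-D3(BJ)/def2-SVP in the gas phase. The thermal terms of the enthalpy lead on to a barrier of 56.6 kcal/mol in enthalpy above the reactant at its lowest located minimum at ωB97M-V/def2-TZVP//B3LYP-D3(BJ)/def2-SVP in the gas phase. For the free energy, the step has a barrier of 54.0 kcal/mol in free energy (harmonic, 1 atm) above the reactant at its lowest located minimum at ωB97M-V/def2-TZVP//B3LYP-D3(BJ)/def2-SVP in the gas phase.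

The treatment of low modes after Grimme gives each vibration an entropy between that of a harmonic oscillator and that of a free rotor, nearer the rotor the softer the vibration, while zero-point energy and enthalpy stay harmonic. That treatment yields a barrier of 54.7 kcal/mol in free energy (low modes after Grimme, 1 atm) above the reactant at its lowest located minimum at ωB97M-V/def2-TZVP//B3LYP-D3(BJ)/def2-SVP in the gas phase. A change of standard state comes next, and the harmonic free energy then stands at a barrier of 54.0 kcal/mol in free energy (harmonic, 1 M) above the reactant at its lowest located minimum at ωB97M-V/def2-TZVP//B3LYP-D3(BJ)/def2-SVP in the gas phase. With the low modes treated after Grimme, the corresponding entry is a barrier of 54.7 kcal/mol in free energy (low modes after Grimme, 1 M) above the reactant at its lowest located minimum at ωB97M-V/def2-TZVP//B3LYP-D3(BJ)/def2-SVP in the gas phase.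

The level of theory is the other variable here, and on the geometries optimised at B3LYP-D3(BJ)/def2-SVP, the saddle point's and those of the minima on both sides, the barrier in electronic energy above the reactant at its lowest located minimum in the gas phase comes to 52.5 kcal/mol at B3LYP-D3(BJ)/def2-SVP, 53.1 kcal/mol at B3LYP-D3(BJ)/6-31G(d), 58.5 kcal/mol at M06-2X/def2-TZVP, 60.6 kcal/mol at ωB97X-D/def2-SVP and 59.1 kcal/mol at ωB97M-V/def2-TZVP. One comparison changes the basis set alone, and going from B3LYP-D3(BJ)/def2-SVP to B3LYP-D3(BJ)/6-31G(d)//B3LYP-D3(BJ)/def2-SVP, in electronic energy in the gas phase, moves the barrier, counted from the reactant at its lowest located minimum, by 0.6 kcal/mol, which counts as about the same. Another changes both the functional and the basis set, and going from B3LYP-D3(BJ)/def2-SVP to M06-2X/def2-TZVP//B3LYP-D3(BJ)/def2-SVP, in electronic energy in the gas phase, raises the barrier, counted from the reactant at its lowest located minimum, by 5.9 kcal/mol. A third keeps the basis set and changes the functional, and going from B3LYP-D3(BJ)/def2-SVP to ωB97X-D/def2-SVP//B3LYP-D3(BJ)/def2-SVP, in electronic energy in the gas phase, raises the barrier, counted from the reactant at its lowest located minimum, by 8.0 kcal/mol.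

The step has a 34.9 kcal/mol reaction energy in electronic energy between the minima at the two ends of the path at B3LYP-D3(BJ)/def2-SVP in the gas phase. It also has a 41.4 kcal/mol reaction energy in electronic energy between the minima at the two ends of the path at ωB97M-V/def2-TZVP//B3LYP-D3(BJ)/def2-SVP in the gas phase.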